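`[CH:3]#[N+:2][S-:9].CS[CH:5]=[CH2:8]>>CS[C@@H:5]1[S:9][N:2]=[CH:3][CH2:8]1`

`Clc1ccccc1[C:3]#[N+:2][S-:9].CS[CH:5]=[CH2:8]>>CS[C@@H:5]1[S:9][N:2]=[C:3](c2ccccc2Cl)[CH2:8]1`

The pair shown is made of two reactions of a single class: from left to right as drawn, a 1,3-dipolar cycloaddition of a nitrile sulfide to an alkene each time.

The hydrogen member and the 2-chlorophenyl member share their alkene: a vinyl group with a methylthio group on C5 and a methylene end at C8. On the left-hand side of each reaction that alkene stands beside a nitrile sulfide, an open chain of three atoms, C3, N2 and S9, with a triple bond between C3 and N2, a positive formal charge on N2 and a negative one on S9. On the right-hand side of each stands one molecule with a five-membered ring. Read round that ring, the atoms are S9, N2, C3, C8 and C5. Two bonds are new in both reactions: C3-C8 and S9-C5. The C8-C5 double bond drops to a single bond, the C3-N2 triple bond becomes a double bond, and both formal charges are gone. The one group that changes is the group on C3. In the hydrogen member it is a hydrogen atom; in the 2-chlorophenyl member it is a benzene ring bonded to C3, with chlorine on the ring carbon next to the point of attachment. On both sides of each reaction that group stands directly on C3, an atom whose bonds change, and the chlorine has two carbons between it and C3.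

A difference of 1.0 kcal/mol or less is too close to call; above that, the lower reaction energy is the more negative or less positive one; the reaction energies compared are electronic ones, from the single level B3LYP-D3(BJ)/def2-SVP; right-hand side less left-hand side, taken between the separate, relaxed molecules of the two sides: that is either member's reaction energy; the four numbers rest on the structures optimised in the gas phase.

The hydrogen member's reaction energy in the gas phase amounts to -48.3 kcal/mol, the 2-chlorophenyl member's to -44.9 kcal/mol; the hydrogen member's reaction energy is the lower of the two, by 3.4 kcal/mol.

The hydrogen member has a reaction energy of -46.0 kcal/mol in a conductor-like polarizable continuum model of acetonitrile, the 2-chlorophenyl member one of -42.5 kcal/mol; the hydrogen member's reaction energy is the lower of the two, by 3.5 kcal/mol.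

The 2-chlorophenyl member's reaction energy less the hydrogen member's equals the energy of an exchange on paper, in which the 2-chlorophenyl member's reaction runs forwards and the hydrogen member's backwards.

As the medium changes, the hydrogen member's reaction energy shifts by +2.3 kcal/mol, the 2-chlorophenyl member's by +2.4 kcal/mol; with its sign, the difference is +3.4 kcal/mol before and +3.5 kcal/mol after the change, 0.1 kcal/mol apart.

For 1,131 pairs from 621 reactions of the class, a pair's difference changes by a median of 0.8 kcal/mol, against 2.7 kcal/mol for a reaction energy alone, both as sizes; in eight pairs out of ten the change is 1.6 kcal/mol or less; for the 879 pairs that can be ranked in the gas phase, the ranking in the conductor-like model of acetonitrile is the same in 811, reversed in 2 and too close to call in 66; this pair is part of that count.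

For one more pair from the class, take the difference in the conductor-like model of acetonitrile to be its value in the gas phase: within 1.6 kcal/mol of that value eight times out of ten; in 811 of the 879 ranked pairs the lower member stays the same; one reaction energy alone shifts by 2.7 kcal/mol in the median, at least double the 0.8 kcal/mol of a difference; agreement between the two settings is counted; the accuracy of the continuum model is a separate matter.

For this pair the rule is off by 0.1 kcal/mol, a miss within the 1.6 kcal/mol that covers eight pairs in ten; in the gas phase as in the conductor-like model of acetonitrile, the lower reaction energy belongs to the hydrogen member.

How often such an estimate holds was counted on some computed cases of the class; for further cases it may hold less often.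

With the geometries unchanged, a better level, ωB97M-V/def2-TZVP, gives gas-phase reaction energies of -54.5 kcal/mol for the hydrogen member and -52.1 kcal/mol for the 2-chlorophenyl member.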